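Picture the forecaster's desk, and you will see what it had to work with. It could see the two structures, the bonds that change, the level and the medium. It could see no number of the calculation: no energy, no length, no bond order. Here is what lay in front of it: `C[Se@@:8](=[O:5])[CH2:9]/[CH:1]=[CH:3]/c1ccccc1F>>C[Se:8][O:5][C@@H:3](c1ccccc1F)[CH:1]=[CH2:9]`.

The step drawn here, read from left to right, is a [2,3]-sigmatropic rearrangement of an allylic sulfoxide or selenoxide (the Mislow-Evans type).

What can you read off the drawing yourself? On the left, selenium Se8 carries a methyl group, the oxygen O5 and the methylene carbon C9. C9 is joined to C1, C1 is double-bonded to C3, and C3 bears a phenyl ring with an ortho fluorine. On the right, O5 sits on C3 and keeps its link to Se8, while C9 has become a terminal alkene carbon. So which bonds change? C3-O5 forms and C9-Se8 breaks. C1-C9 rises to a double bond, C3-C1 drops to a single bond, and Se8-O5 drops to a single bond. The reacting atoms Se8, O5, C3, C1 and C9 form a ring of five atoms at the transition state.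

How would you reason from there? The forecaster reasoned that a long, weak carbon-selenium bond and a polar selenium-oxygen bond would set the height of the barrier. It expected partial positive character to gather across the allyl fragment as the carbon-selenium bond stretched. The forecaster argued that the aryl ring on C3 would stabilise that character, so selenium should have departed somewhat further than oxygen had arrived. The forecaster judged that the ortho fluorine would only tune this effect. It reasoned that trading a weak carbon-selenium bond for a strong carbon-oxygen bond would make the step exergonic. The forecaster concluded that the transition state should sit near the middle of the path. From all this it guessed a barrier, a length for C3-O5, a length for C9-Se8 and a central transition state.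

Now let us turn to the calculation. The path runs in one stage.

Take the forming bond. The product end has C3-O5 at 1.44 Å at the product end of the path, and the saddle point has C3-O5 at 2.11 Å at the transition state. The forecast of 2.05 Å for C3-O5 came out 0.06 Å too short, which counts as a hit.

What about the breaking bond? The path opens with C9-Se8 at 2.05 Å at the reactant end of the path, and the saddle point has C9-Se8 at 2.61 Å at the transition state. On this distance, the forecast of 2.45 Å for C9-Se8 came out 0.16 Å too short.

How far have the bonds come at that point? Charges are IAO charges and bond orders are Wiberg bond orders in the IAO basis, at B3LYP-D3(BJ)/def2-SVP. The two bonds drawn as forming and breaking carry a bond order of 0.33 for C3-O5 at the transition state and a bond order of 0.34 for C9-Se8. The remaining links of the ring show a bond order of 1.51 for C1-C9, a bond order of 1.39 for C3-C1 and a bond order of 1.16 for Se8-O5. Counted as progress, C3-O5 has covered 32% of the way to its product bond order, and C9-Se8 has covered 56% of the way to its product bond order. The two forming and breaking bonds have made 44% of their change in bond order on average. The blind forecast that the transition state would be central holds: the transition state is central. At the transition state, C9-Se8 is further along than C3-O5, and the saddle point has a synchronicity of 0.72 at the transition state.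

You can also follow the selenium and the oxygen through their charges. The path opens with Se8 with a charge of 1.07 e at the reactant end of the path and O5 with a charge of -0.86 e. The saddle point has Se8 with a charge of 0.71 e at the transition state and O5 with a charge of -0.71 e.

What remains is the energy. Unless something else is named, an energy here is a free energy (low modes after Grimme, 1 atm) at ωB97M-V/def2-TZVP on geometries from B3LYP-D3(BJ)/def2-SVP in the gas phase, and a barrier is counted from the minimum at the reactant end of the path. Across the whole step the calculation gives a reaction energy in free energy (low modes after Grimme, 1 atm) between the minima at the two ends of the path at ωB97M-V/def2-TZVP//B3LYP-D3(BJ)/def2-SVP in the gas phase that comes to -11.3 kcal/mol.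

And how high is the pass? The optimised path has a barrier in free energy (low modes after Grimme, 1 atm) above the minimum at the reactant end of the path at ωB97M-V/def2-TZVP//B3LYP-D3(BJ)/def2-SVP in the gas phase that comes to 16.2 kcal/mol. The blind forecast of 16.0 kcal/mol for the barrier in free energy (low modes after Grimme, 1 atm) above the minimum at the reactant end of the path at ωB97M-V/def2-TZVP//B3LYP-D3(BJ)/def2-SVP in the gas phase came out 0.2 kcal/mol too low, which counts as a hit.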